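I begin with what the forecaster could see: the structures, the bonds that change, and the medium. It could see no number of the calculation. I set the step down as drawn: `O=C(COc1ccc(C[N:8](CCC[CH2:5][Br:2])[C@H]2CC=C(c3c[nH]c4cccc(F)c34)CC2)c(F)c1)NO>>O=C(COc1ccc(C[N+:8]2([C@H]3CC=C(c4c[nH]c5cccc(F)c45)CC3)CCC[CH2:5]2)c(F)c1)NO.[Br-:2]`.

In kind, the step is a ring closure in which an amine expels bromide from its own chain.

I read the drawing first. N8 carries three carbon groups. One of them is a chain of four carbons, and C5 at its far end bears Br2. N8-C5 forms and C5-Br2 breaks. The reactant is neutral. The products are a cation and a bromide anion, and the cation holds a new five-membered ring.

Now the forecaster's reasoning. The forecaster reasoned that N8 would attack C5 from the back side. The forecaster argued that nothing in the gas phase would ease the growing charges, so the ion pair should exact a price. It expected bromide to be a good leaving group. It expected the tether to hold the nitrogen lone pair near the back of the carbon-bromine bond. The forecaster mistakenly thought the aromatic framework could spread the positive charge, but N8 is bonded only to saturated carbons and is not conjugated with any aromatic ring. The bent approach forced by the tether should cost a little, in the forecaster's view. The forecaster reasoned that few rotors would freeze, so the free energy barrier should lie close to the electronic one. For the lengths, it pictured a transition state with much of the ion pair developed. The carbon-bromine bond should be stretched well beyond normal, and the forming bond should remain clearly longer than in the product.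

I turn to the calculation. OrbMol v2 (a neural network potential) gave structures and energies. Numbers mean gas-phase free energy (low modes after Grimme, at 298 K and 1 atm), measured from the minimum on the reactant side. The bond orders are Wiberg values, computed with GFN2-xTB.

How high is the climb? The calculation arrives at a 26.8 kcal/mol barrier. The blind forecast of 23.0 kcal/mol for the barrier lies 3.8 kcal/mol under the calculated value. For the overall balance of the step, I note a reaction energy that comes to 7.4 kcal/mol between the minima at either end, the products lying together as an ion pair. The path was followed from a single starting conformer.

Now the bond that breaks. The reactant has a C5-Br2 distance of 1.95 Å in the path's first minimum. At the saddle point I find C5-Br2 with a bond order of 0.53 at the transition state. In length, the same picture has C5-Br2 of length 2.53 Å in the transition state. The forecast of 2.55 Å for C5-Br2 is 0.02 Å longer than the calculated value.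

The new bond comes next. The product has N8-C5 of length 1.53 Å at the end of the path. The saddle point has N8-C5 with a bond order of 0.35 in the transition structure. In length, I read N8-C5 at 2.02 Å at the saddle point. The guess of 2.08 Å for N8-C5 is 0.06 Å longer than the calculated value. The potential approximates ωB97M-V with def2-TZVPD. The uphill reaction energy belongs to the gas phase. A polar solvent stabilises the ammonium and bromide ions, and there such a ring closure runs downhill.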